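Take the two partners one at a time and read what is attached to the reacting atoms. Here is the first, `C/[CH:1]=[S+:5]/[O-:8]`. C1 carries a methyl group and one hydrogen, and it is double-bonded to S5. S5 bears the formal positive charge. O8 is bonded to S5 and bears the formal negative charge. Here is the second, `CC(=O)O[C:4]1=[CH:3]CCCC1`. You see a six-membered ring with a double bond between C4 and C3. C4 carries the acetoxy group, joined through its oxygen, and its other ring neighbour is a methylene. C3 carries one hydrogen and a methylene of the ring. Now set the two side by side in the reaction as drawn: `C/[CH:1]=[S+:5]/[O-:8].CC(=O)O[C:4]1=[CH:3]CCCC1>>CC(=O)O[C@@:4]12CCCC[C@@H:3]1[O:8][S:5][C@H:1]2C`. As drawn, from left to right, this step is a 1,3-dipolar cycloaddition of a sulfine (a thiocarbonyl oxide) to an alkene. The group on the reacting carbon of the ring sits under the dipole's middle atom, and the ring that holds the reacting double bond points away from that atom.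

Read the product atom by atom. C4 now holds the acetoxy group, C3, C1 and a methylene of the six-membered ring. C3 holds O8 and keeps its hydrogen. S5 stands between C1 and O8, and the formal charges are gone. The new ring has five atoms, and the six-membered ring stays. The two rings share C4-C3. Now list the changes that you can read off the drawing. C1-C4 forms. O8-C3 forms. C4-C3 drops to a single bond, and C1-S5 drops to a single bond.

Before you walk the path, fix one convention: unless something else is named, an energy here is an electronic energy at B3LYP-D3(BJ)/def2-SVP in the gas phase, and a barrier is counted from the complex of the two partners. One more for the bonds: bond orders are Wiberg bond orders in the IAO basis and charges are IAO charges.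

Now go from the reactant end toward the product end, and keep your eye on two pairs of atoms. How far apart are C1 and C4, and O8 and C3? At 3% of the stretch of the path in which the bonds change the electronic energy at B3LYP-D3(BJ)/def2-SVP in the gas phase is 9.8 kcal/mol above the complex of the two partners, with C1-C4 at 2.69 Å (bond order 0.05), O8-C3 at 2.57 Å (0.06).

Where does the transition state lie? The transition state lies at 46% of the stretch of the path in which the bonds change. How high does it stand? The calculation gives a barrier of 19.4 kcal/mol in electronic energy above the complex of the two partners at B3LYP-D3(BJ)/def2-SVP in the gas phase. Right beside it stands a barrier of 26.1 kcal/mol in electronic energy above the complex of the two partners at ωB97M-V/def2-TZVP//B3LYP-D3(BJ)/def2-SVP in the gas phase. How far have the two forming bonds come there? The two forming bonds have made 36% of their change in bond order at the transition state, on average: by that measure (under 40% early, over 60% late) it is early; where it lies on the way, in per cent of the stretch, is another measure. Along the path the bonds change in one stage.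

Where do C1 and C4, and O8 and C3, stand at a point past the transition state? At 77% of the stretch of the path in which the bonds change the electronic energy at B3LYP-D3(BJ)/def2-SVP in the gas phase is 2.4 kcal/mol above the complex of the two partners, with C1-C4 at 1.79 Å (bond order 0.83), O8-C3 at 1.88 Å (0.70). The point at 77% of that stretch is not the path's end: its energy stands 36.8 kcal/mol above the minimum at the product end of the path. The step has a -34.4 kcal/mol reaction energy in electronic energy between the minima at the two ends of the path at B3LYP-D3(BJ)/def2-SVP in the gas phase. Oxidised sulfur needs a larger basis than def2-SVP. This step's reaction energy is better taken from ωB97M-V/def2-TZVP, which on the same geometries gives -29.9 kcal/mol.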